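For the reaction `Clc1cccc([C:8]2=[CH:4][CH:6]=[CH:7]C[CH2:1]2)c1>>Clc1cccc([C:8]2=[CH:1]C[CH2:7][CH:6]=[CH:4]2)c1`, how far along its path does the saddle point lie, and where does that place this step among its like?

Begin at the reactant end of the path, before any bond has started to change. The molecule there is `Clc1cccc(C2=CC=CCC2)c1`, with its reacting atoms labelled in `Clc1cccc([C:8]2=[CH:4][CH:6]=[CH:7]C[CH2:1]2)c1`. Its skeleton is one six-membered carbon ring that carries one substituent, a meta-chlorophenyl group. The other end of the path is `Clc1cccc([C:8]2=[CH:1]C[CH2:7][CH:6]=[CH:4]2)c1`, again a six-membered carbon ring with that aryl group on C8. As drawn, from left to right, this step is a [1,5]-sigmatropic hydrogen shift.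

Read round the ring of the reactant. C8 carries the aryl group and is double-bonded to C4. C4 is single-bonded to C6, and C6 is double-bonded to C7. C7 is attached to an unlabelled methylene carbon, that carbon is attached to C1, and C1 closes the ring at C8. The diene therefore runs from C8 to C7, with the aryl group on its end carbon C8. C1 is a methylene carbon holding H1 and a second hydrogen, and it stands next to the aryl-bearing C8. C4, C6 and C7 hold one hydrogen each, and C8 holds none. The chlorine stands on the aryl ring, meta to the bond that joins this ring to C8.

One bond breaks and one forms: H1-C1 breaks and H1-C7 forms. H1 thus travels between the two ends of the five-carbon chain C1, C8, C4, C6, C7. Along that chain the drawn bonds alternate: C1-C8 rises to a double bond, C8-C4 drops to a single bond, C4-C6 rises to a double bond, and C6-C7 drops to a single bond. The unlabelled methylene carbon bridges C1 and C7, and its two ring bonds are single at both ends of the path. In the product, C1 holds one hydrogen and C7 is a methylene carbon holding the former H1 and its original hydrogen. The diene now runs from C1 to C6, and the aryl group on C8 stands at an inner carbon of this diene.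

Energies are electronic, at B3LYP-D3(BJ)/def2-SVP in the gas phase, counted from the minimum at the reactant end of the path; how far a bond has come means the share made of its change in Wiberg bond order between the path's two ends. The step has a barrier of 43.4 kcal/mol and a reaction energy of +0.9 kcal/mol. At the saddle point H1-C7 measures 1.51 Å (bond order 0.44) and H1-C1 measures 1.52 Å (bond order 0.44). There the two forming and breaking bonds have come 50% of their way on the mean; in its class, 508 steps computed alike, the median is 49% and eight of ten lie between 47% and 51%: this step lies at the upper edge of that span, within a point of its end. These steps split at their median reaction energy, -3.4 kcal/mol: the half with the lower reaction energies has its saddle points at a median of 49%, the other half at 50%: within a point of each other: in this class the two halves do not part; this step is of the half with the higher reaction energies. Its class beside two others computed alike, in the order of their median reaction energies; each gives that median and the median of how far the bonds have come at the saddle points: 120 steps of the kind an epoxidation of an alkene by a peracid (the Prilezhaev reaction): -52.6 kcal/mol, 28%; 415 steps of the kind a 1,3-dipolar cycloaddition of a nitrone to an alkene: -20.9 kcal/mol, 39%; this step's own class, 508 steps: -3.4 kcal/mol, 49%. Eight of ten or more of the steps of this step's class keep within 2 points of its median; allow for as much on a next step of the class.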